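How far have the two new bonds come at the top of the climb, and how high is that climb?

The reaction as drawn is `c1csc([C:9]#[N+:7][O-:2])c1.CCS[CH:4]=[CH2:1]>>CCS[C@H:4]1[C:9](c2cccs2)=[N:7][O:2][CH2:1]1`. The step drawn here, read from left to right, is a 1,3-dipolar cycloaddition of a nitrile oxide to an alkene. Partner A is `[O-:2][N+:7]#[C:9]c1cccs1`, which bears O2, N7 and C9, and partner B is `[CH2:1]=[CH:4]SCC`, which bears C1 and C4.

Start with the structures. In partner A, C9 carries the thiophene ring and is drawn with a triple bond to N7. N7 bears the formal positive charge, and O2, bonded to it, bears the formal negative charge. In partner B, a double bond joins C4, which carries the ethylsulfanyl group, to C1, a methylene end. The product links O2, N7, C9, C4 and C1 in a ring of five atoms. Two bonds form, C9-C4 and O2-C1, and no bond is drawn as broken. C4-C1 drops to a single bond. C9-N7 is drawn triple on the left and double on the right, while O2-N7 is drawn single on both sides. The thiophene ring and the ethylsulfanyl group both stand on atoms of the new bond C9-C4, and O2 and C1 carry no such group. Do the two forming bonds stand at different distances at the saddle point? And which partner gives electrons?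

The reacting atoms of the transition state form a ring of five atoms, and the optimised structure has C9-C4 at 2.18 Å and O2-C1 at 2.22 Å at the transition state. The finished ring has C9-C4 at 1.51 Å at the product end of the path and O2-C1 at 1.44 Å.

How far has each bond come in terms of bonding? Charges are IAO charges and bond orders are Wiberg bond orders in the IAO basis, at B3LYP-D3(BJ)/def2-SVP. The bond order of C9-C4 at the transition state, 0.32, and that of O2-C1, 0.27, are about the same. C9-C4 stands at 33% of its change in bond order at the transition state, and O2-C1 stands at 29% of its change in bond order. The two forming bonds have made 31% of their change in bond order on average. Of the bonds present from the start, the saddle point shows a bond order of 2.01 for C9-N7, a bond order of 1.58 for C4-C1 and a bond order of 1.38 for O2-N7. Where between reactants and product does this structure lie? This is an early transition state, and the path has a single stage.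

For the energies from here on, unless something else is named, an energy here is an enthalpy at ωB97M-V/def2-TZVP on geometries from B3LYP-D3(BJ)/def2-SVP in the gas phase and a barrier is counted from the separated molecules. Turning to the electrons, two orbital pairings are open, and the gap from the HOMO of partner A to the LUMO of partner B at B3LYP-D3(BJ)/def2-SVP, 6.5 eV, is larger than the gap from the HOMO of partner B to the LUMO of partner A at B3LYP-D3(BJ)/def2-SVP, 4.1 eV. In the charge count, partner B has given up 0.06 e of charge at the transition state, and partner A has taken up 0.06 e of charge at the transition state.

How high is the saddle point? The calculation arrives at a barrier that comes to 15.4 kcal/mol above the separated molecules, in enthalpy at ωB97M-V/def2-TZVP//B3LYP-D3(BJ)/def2-SVP in the gas phase. Where does the step end? The ring closes with a reaction energy that comes to -46.7 kcal/mol between the separate, relaxed molecules of the two sides, in enthalpy at ωB97M-V/def2-TZVP//B3LYP-D3(BJ)/def2-SVP in the gas phase.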